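`[CH2:1]=[CH:9][CH:2]=[CH2:7].COC(=O)[C:5](CO)=[CH2:8]`

Before any number is quoted, what has to happen to the atoms? C1-C8 forms and C7-C5 forms, joining the diene `[CH2:1]=[CH:9][CH:2]=[CH2:7]` to the alkene `[CH2:8]=[C:5](CO)C(=O)OC`. C1-C9 drops to a single bond, C2-C7 drops to a single bond and C8-C5 drops to a single bond, while C9-C2 rises to a double bond. The product `COC(=O)[C@@:5]1(CO)[CH2:7][CH:2]=[CH:9][CH2:1][CH2:8]1` is a cyclohexene in which C5 carries both the ester group and the hydroxymethyl group. At the saddle point the reacting atoms form a ring of six, with the diene s-cis and the approach endo.

That much can be read from the structures. What they leave open is the height of the climb, and a sceptic has to ask a prior question: height above what, and by which method? A convention is needed, and here it is: the level is ωB97M-V/def2-TZVP//B3LYP-D3(BJ)/def2-SVP in the gas phase and the energies are given in electronic energy, unless something else is named; a barrier is counted from the separated molecules.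

With that fixed, the saddle point stands as an 18.4 kcal/mol barrier in electronic energy above the separated molecules at ωB97M-V/def2-TZVP//B3LYP-D3(BJ)/def2-SVP in the gas phase.

Is that the only honest starting point, or may the count begin where the two molecules already sit side by side? From that zero the same saddle point appears as a 19.4 kcal/mol barrier in electronic energy above the complex of the two partners at ωB97M-V/def2-TZVP//B3LYP-D3(BJ)/def2-SVP in the gas phase.

How far apart do the two zeros lie at the level that supplied the geometries? There, counted from the complex of the two partners the barrier in electronic energy at B3LYP-D3(BJ)/def2-SVP in the gas phase is 3.8 kcal/mol higher than counted from the separated molecules. Keep basis-set superposition in mind: with a double-zeta basis, partners that sit close use each other's basis functions, so the complex and the saddle point both come out a few kcal/mol too low relative to the separated molecules.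

Next question: what does the choice of method do when the geometries are left untouched? Side by side, with the saddle point and the minima on both sides kept as optimised at B3LYP-D3(BJ)/def2-SVP, the barrier in electronic energy above the separated molecules in the gas phase comes to 9.9 kcal/mol at B3LYP-D3(BJ)/def2-SVP, 12.7 kcal/mol at M06-2X/6-31G(d), 17.3 kcal/mol at M06-2X/def2-TZVP, 12.8 kcal/mol at PBE0-D3(BJ)/def2-TZVP and 18.4 kcal/mol at ωB97M-V/def2-TZVP.

How does each alternative stand against the geometry's own level? For one functional in its compact basis, in electronic energy in the gas phase, the change from B3LYP-D3(BJ)/def2-SVP to M06-2X/6-31G(d)//B3LYP-D3(BJ)/def2-SVP raises the barrier, counted from the separated molecules, by 2.8 kcal/mol. For the same functional in the triple-zeta basis, in electronic energy in the gas phase, the change from B3LYP-D3(BJ)/def2-SVP to M06-2X/def2-TZVP//B3LYP-D3(BJ)/def2-SVP raises the barrier, counted from the separated molecules, by 7.4 kcal/mol. For the remaining hybrid, in electronic energy in the gas phase, the change from B3LYP-D3(BJ)/def2-SVP to PBE0-D3(BJ)/def2-TZVP//B3LYP-D3(BJ)/def2-SVP raises the barrier, counted from the separated molecules, by 2.9 kcal/mol.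

One item remains to be checked: does a surrounding medium move the number? For the polar medium in its conductor-like form, going from the gas phase to a conductor-like polarizable continuum model of acetonitrile at B3LYP-D3(BJ)/def2-SVP, in electronic energy, moves the barrier, counted from the separated molecules, by 0.0 kcal/mol, which counts as about the same. With the density-based model of the same medium, going from the gas phase to the SMD (solvation model based on density) continuum model of acetonitrile at B3LYP-D3(BJ)/def2-SVP, in electronic energy, moves the barrier, counted from the separated molecules, by 0.4 kcal/mol, which counts as about the same. For the hydrocarbon medium, going from the gas phase to a conductor-like polarizable continuum model of toluene at B3LYP-D3(BJ)/def2-SVP, in electronic energy, moves the barrier, counted from the separated molecules, by 0.1 kcal/mol, which counts as about the same. Finally, going from the gas phase to the SMD (solvation model based on density) continuum model of toluene at B3LYP-D3(BJ)/def2-SVP, in electronic energy, moves the barrier, counted from the separated molecules, by 0.1 kcal/mol, which counts as about the same.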